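Seeing a nitrile oxide drawn beside a chloro enal, the forecaster thought at once of a cycloaddition that closes a five-membered ring. The reaction as drawn is `C1CC1[C:7]#[N+:4][O-:9].O=C/[CH:5]=[CH:3]/Cl>>O=C[C@@H:5]1[C:7](C2CC2)=[N:4][O:9][C@H:3]1Cl`. For naming, partner A is `[O-:9][N+:4]#[C:7]C1CC1`, which bears N4, C7 and O9, and partner B is `O=C/[CH:5]=[CH:3]/Cl`, which bears C3 and C5. Two bonds form: C7-C5, which joins the nitrile oxide carbon to the carbon that carries the aldehyde group, and O9-C3, which joins the terminal oxygen to the carbon that carries chlorine. In the product C5 and C3 are ring neighbours joined by a single bond, C7-N4 has dropped from a triple to a double bond, and C7 still bears its cyclopropyl group.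

The forecaster reasoned that the filled orbital of the dipole and the empty orbital of the enal would carry the main interaction. It reasoned further, mistakenly for that interaction, that the carbon end of the dipole should be the more reactive terminus, and that the chlorine-bearing carbon should respond sluggishly to the oxygen end (the oxygen is in fact the dipole's nucleophilic end, and the chlorine-bearing carbon the alkene's electrophilic end). The forecaster therefore expected the new carbon-oxygen contact to be the longer of the two at the saddle point. The forecaster thought that additions of this kind should pass through a transition state in which both new bonds are still long. For the barrier, the forecaster expected an electronic cost to which the price of fixing two molecules against each other would be added.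

The optimised saddle point is the one with the aldehyde carbonyl group s-trans to the reacting double bond beside it, and its reacting atoms form a ring of five atoms. The geometry comes before any energy. In the optimised structure one finds C7-C5 at 2.17 Å at the transition state, and the forecast of 2.20 Å for C7-C5 was 0.03 Å too long, which counts as a hit. The other contact appears as O9-C3 at 2.20 Å. For this second distance, the forecast of 2.45 Å for O9-C3 was 0.25 Å too long.

How far have the bonds changed at that point? A convention is needed for the answer: by bond order is meant the Wiberg bond order in the IAO basis, by charge the IAO charge, at B3LYP-D3(BJ)/def2-SVP. On the carbon-carbon side, C7-C5 has made 31% of its change in bond order at the transition state, and on the carbon-oxygen side, O9-C3 has made 27% of its change in bond order. The calculation also assigns a synchronicity of 0.94 at the transition state, and along the path the bonds change in one stage. Regarding the position of the saddle point, the blind forecast that the transition state would be early holds: this is an early transition state.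

The orbital energies of the two partners can be set side by side: the gap from the HOMO of partner B to the LUMO of partner A at B3LYP-D3(BJ)/def2-SVP, 7.7 eV, is larger than the gap from the HOMO of partner A to the LUMO of partner B at B3LYP-D3(BJ)/def2-SVP, 4.4 eV. The flow of charge between the molecules is stated directly, since partner A has given up 0.05 e of charge at the transition state.

Energies remain, and they need their own convention: energies are given in free energy (low modes after Grimme, 1 atm) at ωB97M-V/def2-TZVP//B3LYP-D3(BJ)/def2-SVP in the gas phase, unless something else is named, and a barrier is counted from the complex of the two partners. A decomposition of the electronic energy shows what each molecule pays to reach its shape at the saddle point: the electronic distortion energy of partner A at B3LYP-D3(BJ)/def2-SVP in the gas phase, 20.4 kcal/mol, is larger than that of partner B, 5.4 kcal/mol. Against this cost stands an electronic interaction energy of -19.5 kcal/mol between the two distorted partners at the transition state at B3LYP-D3(BJ)/def2-SVP in the gas phase. At the far end of the path lies the isoxazoline `O=C[C@@H]1C(C2CC2)=NO[C@H]1Cl`, with a -36.2 kcal/mol reaction energy in free energy (low modes after Grimme, 1 atm) between the minima at the two ends of the path at ωB97M-V/def2-TZVP//B3LYP-D3(BJ)/def2-SVP in the gas phase. The climb itself comes out as a barrier in free energy (low modes after Grimme, 1 atm) above the complex of the two partners at ωB97M-V/def2-TZVP//B3LYP-D3(BJ)/def2-SVP in the gas phase that comes to 18.4 kcal/mol. The blind forecast of 20.5 kcal/mol for the barrier in free energy (low modes after Grimme, 1 atm) above the complex of the two partners at ωB97M-V/def2-TZVP//B3LYP-D3(BJ)/def2-SVP in the gas phase was 2.1 kcal/mol too high.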